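`Brc1ccc([C:7]#[N+:4][CH2-:9])cc1.CCN(C)[C:6]#[N:3]`

The bonds you have to make are C7-C6 and C9-N3, and you can read them straight off the reaction: `Brc1ccc([C:7]#[N+:4][CH2-:9])cc1.CCN(C)[C:6]#[N:3]>>CCN(C)[C:6]1=[N:3][CH2:9][N:4]=[C:7]1c1ccc(Br)cc1`. The step drawn here, read from left to right, is a 1,3-dipolar cycloaddition of a nitrile ylide to a cyano group. What are the two molecules? The one on the left is the ylide: C7 carries a para-bromophenyl group and is triply bonded to N4, which bears the formal plus charge, and N4 is bonded to the methylene carbon C9, which bears the formal minus charge. The one on the right holds a cyano group, C6 triply bonded to N3, and C6 carries an amino nitrogen with one ethyl and one methyl group. Which atom meets which? The ylide offers its two ends, C7 and C9, and the cyano group offers C6 and N3: C7 bonds to C6, and C9 bonds to N3. Does anything have to be broken? Nothing comes apart, but C6-N3 is a triple bond on the left and a double bond on the right, and the atoms C7 and N4, triply bonded in the ylide, end up doubly bonded. What do you get? A neutral five-membered ring with two nitrogens in it, closed by the two new bonds: C7 now bears the bromophenyl group and C6 the amino group, and C9 is a methylene carbon between the two ring nitrogens. The geometries come from B3LYP-D3(BJ)/def2-SVP; the barriers, electronic energies in the gas phase, count from the separated molecules. 5.6 kcal/mol at B3LYP-D3(BJ)/def2-SVP, 7.9 kcal/mol at ωB97M-V/def2-TZVP: this step's barrier moves by +2.3 kcal/mol between the two. The median move among 34 steps of its class computed alike is +2.5 kcal/mol; eight of ten of those steps lie between +1.9 kcal/mol and +3.0 kcal/mol: this step lies inside that span. For a next step computed alike, put the ωB97M-V/def2-TZVP barrier at the B3LYP-D3(BJ)/def2-SVP barrier plus the class's median, allowance 0.6 kcal/mol: of the steps counted, eight of ten or more bear that out. By themselves this step's two barriers differ by 2.3 kcal/mol; the sum comes to 8.1 kcal/mol with the median, 0.2 kcal/mol away: within the allowance. This step is one of the 34 steps counted.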